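Which bonds have to be made and broken in `CC[C:1]1=[C:3](C)[C@:2]2(C)[N:5]=[N:7][C@H:10]1[N:8]=[N:9]2>>CC[c:1]1[cH:10][n:7][n:5][c:2](C)[c:3]1C.[N:8]#[N:9]`, and what does each side of the step consist of?

As drawn, from left to right, this step is a retro-Diels-Alder loss of dinitrogen from the bicyclic adduct of an azine and an alkyne.

Two bonds break, C2-N9 and N8-C10, and no bond joins two atoms that were apart in the adduct. The single reactant, `CC[C:1]1=[C:3](C)[C@:2]2(C)[N:5]=[N:7][C@H:10]1[N:8]=[N:9]2`, is a bicycle with C2 and C10 as its bridgeheads, spanned by three two-atom bridges: C3 and C1 joined by a carbon-carbon double bond, N5 and N7 joined by a nitrogen-nitrogen double bond, and N9 and N8 joined by a second nitrogen-nitrogen double bond. Both breaking bonds belong to the bridge of N8 and N9, which becomes the product `[N:8]#[N:9]`. In that molecule N9-N8 rises to a triple bond. The other product, `CC[c:1]1[cH:10][n:7][n:5][c:2](C)[c:3]1C`, is a pyridazine whose six-membered ring holds C1, C10, N7, N5, C2 and C3. C2-N5, C2-C3, C10-N7 and C10-C1 are single bonds in the adduct, and each gains double-bond character in this ring. N7-N5 and C3-C1, drawn double in the adduct, are drawn as ring bonds of the same kind as the other four in the product. Of the two bridgeheads, C2 bears a methyl group and C10 a hydrogen atom. N8 and N9 carry no substituent. C3, beside C2, bears a methyl group, and C1, beside C10, bears an ethyl group.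

The class is one in which one molecule becomes two; both reaction energies are differences between the separate, relaxed molecules of the two sides, product side less reactant side; everything here is at B3LYP-D3(BJ)/def2-SVP in the gas phase, the geometries and harmonic frequencies too. A correction of -2.4 kcal/mol leads from this step's reaction energy of -58.5 kcal/mol in electronic energy to -60.9 kcal/mol with zero-point energy. Splitting one molecule into two turns some vibrations into free motion; each vibration holds zero-point energy even at absolute zero, and the product side carries less of that energy: the shortfall is the correction. Leaving the class aside and counting all 8,900 computed steps in which one molecule becomes two, none larger than 27 non-hydrogen atoms, the corrections have their median at -3.7 kcal/mol; -5.0 kcal/mol to -2.4 kcal/mol holds four in five; a step of an unknown class can go by the rule by the count of molecules: take 3.7 kcal/mol off its electronic reaction energy, with a margin of 1.3 kcal/mol. Among 54 counted steps of this class the median correction is -2.4 kcal/mol; -2.5 kcal/mol to -2.2 kcal/mol holds four in five; this step's own correction lies inside that range. Knowing the class sharpens the estimate: take 2.4 kcal/mol off the electronic reaction energy of a further step to reach the one with zero-point energy, margin 0.2 kcal/mol, that range's farthest reach from its median, which covers at least four in five of the counted steps; it is the correction's spread that the margin measures: how accurate the reaction energy is at this level is another matter. Worked on this step, the rule by the count of molecules gives -62.2 kcal/mol; the calculation has -60.9 kcal/mol; the two lie 1.3 kcal/mol apart, inside the count's margin of 1.3 kcal/mol. The class's rule on this step: -58.5 kcal/mol less 2.4 kcal/mol gives -60.9 kcal/mol, which is the computed value to the tenth; here the class's rule comes nearer.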